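In `COC(=O)C[N+:9](=[CH2:4])[O-:2].C/[CH:8]=[CH:3]/C=O>>COC(=O)C[N:9]1[CH2:4][C@@H:3](C=O)[C@H:8](C)[O:2]1`, which bonds have to be made and broken, and how high is the barrier on the way?

Two new bonds have to be made, C4-C3 and O2-C8, and nothing has to be broken outright. Two drawn double bonds give way instead: C4-N9 drops to a single bond, and C3-C8 drops to a single bond. N9-O2 is drawn as a single bond on both sides of the arrow.

Now read those labels on the molecules. In the nitrone on the left, N9 carries three things: the methylene carbon C4 by a double bond, O2 by a single bond, and a methylene arm ending in the methyl ester. N9 bears a formal plus charge and O2 a formal minus charge. So C4, N9 and O2 make a chain of three atoms, with C4 and O2 as its ends. In the aldehyde on the right, the carbon-carbon double bond runs between C8, which carries the methyl group, and C3, which carries the aldehyde group. Those two groups are drawn trans across it.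

Next, pair up the ends. The labels tell you how: C4 joins C3, the carbon with the aldehyde group, and O2 joins C8, the carbon with the methyl group. Walk round the product and you meet N9, C4, C3, C8, O2 and then N9 again, a closed ring in which nitrogen and oxygen stay bonded to each other. The formal charges on N9 and O2 are gone in the product. C3 and C8 are now stereocentres, and the ester arm is still on N9, untouched.

The calculation treats all this as one step through one transition state. There the reacting atoms form a ring of five atoms, the shape is endo, and the aldehyde's carbonyl group is s-trans to the reacting C3-C8 double bond. That transition state is the one whose height we want.

Each number in a solvent rests on single points at the gas-phase geometries, in electronic energy at B3LYP-D3(BJ)/def2-SVP, and is set against the gas phase; the barrier is counted from the complex of the two partners; up to 0.5 kcal/mol counts as about the same. For this step the calculation gives a barrier of 11.8 kcal/mol in the gas phase. None of the four media moves the barrier by more than 0.5 kcal/mol: acetonitrile down 0.1 in the conductor-like model and down 0.2 in SMD, toluene 0.0 and 0.0: all four count as about the same as in the gas phase. By charge is meant the IAO charge. The labelled atoms are the methylene carbon C4, the nitrone's nitrogen N9 and oxygen O2, and the two alkene carbons C3 and C8; at them C4-C3 and O2-C8 form, and C4-N9 and C3-C8 drop to single bonds. At the transition state the labelled atoms bear 0.29 e less charge, signs aside, than at the reactant end of the path. Of every 100 of the 7,221 steps computed alike whose labelled atoms bear over 0.10 e less charge, signs aside, at the transition state, acetonitrile in the conductor-like model lowers the barrier in 31, leaves it about the same in 37 and raises it in 32: this step is one of the 37 with about the same barrier; in SMD acetonitrile leaves this step's barrier about the same.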